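I start with what is drawn. Here is the ethyl member as a whole: `CC[C:3]1=[CH:4][CH:5]=[CH:6]C1.O=[N+]([O-])[C:8]#[C:1]C(F)(F)F>>CC[C@:3]12C[C@H:6]([CH:5]=[CH:4]1)[C:8]([N+](=O)[O-])=[C:1]2C(F)(F)F`. The five-membered ring partner is `CC[C:3]1=[CH:4][CH:5]=[CH:6]C1`. The alkyne is `O=[N+]([O-])[C:8]#[C:1]C(F)(F)F`.

I read the ring atom by atom. C3 bears the ethyl group. C3 is double-bonded to C4, C4 is singly bonded to C5, and C5 is double-bonded to C6. C4, C5 and C6 each bear one hydrogen. A ring methylene closes the ring between C6 and C3. C3 and C6 are the two ends of the diene. Settled.

Now the alkyne. C1 bears the trifluoromethyl group. C8 bears the nitro group. Each alkyne carbon has that one group and the triple bond to its neighbour.

Which bonds change? C3-C1 forms. C6-C8 forms. Those are the two new bonds. In the same step C1-C8 drops to a double bond, C3-C4 and C5-C6 drop to single bonds, and C4-C5 rises to a double bond. The reacting atoms form a ring of six atoms at the transition state. The ring methylene ends up as a one-atom bridge between C3 and C6.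

All four members share this. The alkyne stays the same. The ring stays the same, apart from the group on C3. The cyano member starts from `N#CC1=CC=CC1`. The chloro member starts from `ClC1=CC=CC1`. The methyl member starts from `CC1=CC=CC1`.

I sort them as drawn. Ethyl and methyl each put a saturated carbon on C3. Ethyl carries one further carbon beyond that atom. Cyano also puts a carbon on C3, and that carbon is triple-bonded to nitrogen. Chloro puts a halogen atom straight on C3. In every member the change sits directly on a reacting atom.

Now the expectation from the structures alone. The forecaster reasoned that electron flow from the diene into the alkyne would govern the barrier. The forecaster reasoned that electron richness at C3 above all would lower the barrier. It reasoned that withdrawn density would raise it. The forecaster expected that methyl would give the lowest barrier as a clean donor with a small footprint. Ethyl should donate about as much, but its extra carbon should cost some energy beside the trifluoromethyl group. Ethyl should therefore sit just above methyl. Chlorine should pull density out of the diene, and its lone-pair donation should make up for that in part. The chloro member should sit clearly above the two alkyl members. The cyano group should withdraw the most and should leave its member with the highest barrier of the four.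

Now I want energies. Energies are given in electronic energy at ωB97M-V/def2-TZVP//B3LYP-D3(BJ)/def2-SVP in the gas phase and a barrier is counted from the separated molecules, unless something else is named.

The barriers come next. The blind forecast that the barriers would rise in the order the methyl member, the ethyl member, the chloro member and the cyano member holds as far as the calculation tells them apart: in rising order of the barrier in electronic energy above the separated molecules at ωB97M-V/def2-TZVP//B3LYP-D3(BJ)/def2-SVP in the gas phase: the methyl member, 2.4 kcal/mol, and the ethyl member, 2.5 kcal/mol, about the same; the chloro member, 5.6 kcal/mol; the cyano member, 8.7 kcal/mol. The series spans a range of 6.3 kcal/mol between the lowest and the highest value of the barrier in electronic energy above the separated molecules at ωB97M-V/def2-TZVP//B3LYP-D3(BJ)/def2-SVP in the gas phase in the series.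

First quantity: the energy of the whole step, products against reactants. In rising order of the reaction energy in electronic energy between the separate, relaxed molecules of the two sides at ωB97M-V/def2-TZVP//B3LYP-D3(BJ)/def2-SVP in the gas phase: the ethyl member, -58.8 kcal/mol, and the methyl member, -58.8 kcal/mol, about the same; the chloro member, -56.3 kcal/mol; the cyano member, -51.2 kcal/mol.

Does the reaction energy go along with the barrier here?

Among the four members, in every pair that differs in both, the lower barrier in electronic energy above the separated molecules at ωB97M-V/def2-TZVP//B3LYP-D3(BJ)/def2-SVP in the gas phase goes with the lower reaction energy between the separate, relaxed molecules of the two sides.

Before any bond measure I fix the terms. The bond orders are of Wiberg's kind, in the IAO basis and the charges are IAO charges, at B3LYP-D3(BJ)/def2-SVP.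

Second quantity: a distance in the saddle point. I take the new bond at the diene end that carries only a hydrogen. In rising order of the length of C6-C8 at the transition state: the cyano member, 2.20 Å, and the chloro member, 2.22 Å, about the same; the methyl member, 2.27 Å, and the ethyl member, 2.28 Å, about the same.

And the C6-C8 distance, does it go along with the barrier?

Among the four members, in every pair that differs in both, the lower barrier in electronic energy above the separated molecules at ωB97M-V/def2-TZVP//B3LYP-D3(BJ)/def2-SVP in the gas phase goes with the longer C6-C8 distance at the transition state; in one further pair the barrier differs though that distance does not.

Now the atom that carries the group. The two alkyl members come first, with a charge of 0.06 e on C3 at the transition state of the ethyl member and a charge of 0.07 e on C3 at the transition state of the methyl member. The other two members carry a charge of 0.01 e on C3 at the transition state of the chloro member and a charge of -0.01 e on C3 at the transition state of the cyano member.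

Does the charge on C3 go along with the barrier?

Among the four members, in every pair that differs in both, the lower barrier in electronic energy above the separated molecules at ωB97M-V/def2-TZVP//B3LYP-D3(BJ)/def2-SVP in the gas phase goes with the more positive charge on C3 at the transition state; in one further pair the barrier differs though that charge does not.

Next I look at the two new bonds as a pair. The transition state is early in all four members. For the two alkyl members, on average the two forming bonds stand at 23% of their change in bond order at the transition state of the methyl member, and on average the two forming bonds stand at 23% of their change in bond order at the transition state of the ethyl member. For the other two, on average the two forming bonds stand at 25% of their change in bond order at the transition state of the chloro member, and on average the two forming bonds stand at 27% of their change in bond order at the transition state of the cyano member.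

One last question: how evenly do the two bonds change? The alkyl members give a synchronicity of 0.92 at the transition state of the methyl member and a synchronicity of 0.94 at the transition state of the ethyl member. The other two give a synchronicity of 0.87 at the transition state of the chloro member and a synchronicity of 0.90 at the transition state of the cyano member.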